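The question is which bonds the step `CC(=O)c1ccc([C:2]#[C:5][CH2:9][O:7][S:1]C)cc1>>CC(=O)c1ccc([C:2]([S@@:1](C)=[O:7])=[C:5]=[CH2:9])cc1` makes and breaks, between which atoms, and what sits at those atoms on each side.

C2-S1 has to be made and C9-O7 has to be broken. The step drawn here, read from left to right, is a [2,3]-sigmatropic rearrangement of a propargylic sulfenate to an allenyl sulfoxide.

The reactant, `C[S:1][O:7][CH2:9][C:5]#[C:2]c1ccc(C(C)=O)cc1`, is a chain on a benzene ring. The ring carries C2, and C2 is triply bonded to C5. C5 is joined to the methylene carbon C9, C9 to O7, and O7 to S1, and a methyl group ends the chain on S1. An acetyl group stands on the ring para to C2. S1 has two partners here, O7 and the methyl carbon.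

The product, `[CH2:9]=[C:5]=[C:2](c1ccc(C(C)=O)cc1)[S@@:1](C)=[O:7]`, is an allene with a sulfoxide group on one end. C2 is double-bonded to C5, and C5 is double-bonded to C9, which is a terminal methylene carbon with two hydrogens. C2 bears the aryl ring and, through the new bond C2-S1, the sulfur. S1 has three partners: C2, the methyl carbon and O7. The drawing gives S1 a defined configuration. O7 is bonded to S1 alone.

C2-C5 is a triple bond in the reactant and a double bond in the product. C5-C9 rises to a double bond, and O7-S1 rises to a double bond. At the transition state, the reacting atoms C2, C5, C9, O7 and S1 form a ring of five atoms.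

Each reaction energy is taken between the reactant and the product, each at its lowest located minimum; the energies are electronic, in the gas phase; one set of geometries, optimised at B3LYP-D3(BJ)/def2-SVP, serves both levels. This step's reaction energy reads 7.5 kcal/mol at B3LYP-D3(BJ)/def2-SVP and -5.0 kcal/mol at B3LYP-D3(BJ)/def2-TZVP: a shift of -12.5 kcal/mol; so the reaction energy changes sign with the level. Within the class, over 89 counted steps, shifts run from -12.8 kcal/mol to -11.3 kcal/mol in eight cases of ten, with a median of -11.8 kcal/mol; this step is among those counted and lies inside that span. With a further step of this class in hand, the class's rule gives its reaction energy at B3LYP-D3(BJ)/def2-TZVP as the one at B3LYP-D3(BJ)/def2-SVP less 11.8 kcal/mol, give or take 1.0 kcal/mol, as far as that span reaches from the median; what the margin covers is the shift's spread among the counted steps, not the error of either level. This step by the rule: 7.5 kcal/mol less 11.8 kcal/mol comes to -4.3 kcal/mol; the calculation at B3LYP-D3(BJ)/def2-TZVP has -5.0 kcal/mol, 0.7 kcal/mol away, inside the margin.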